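The forecaster could see two drawings and a list of bonds. It could see no geometry, no energy and no bond order from any calculation. The reactant is `O/[CH:6]=[CH:1]\[NH2:4]`, an alkene whose carbon C6 carries a hydroxyl group and the hydrogen H6, while the neighbouring carbon C1 carries the amino nitrogen N4. The product is `O[C:6](=[CH2:1])[NH2:4]`, where N4 sits on C6 beside the hydroxyl group and the former H6 sits on C1. Four bonds change between the two drawings. C1-H6 forms and N4-C6 forms. C6-H6 breaks and N4-C1 breaks. The four reacting atoms H6, C6, N4 and C1 make up a ring of four atoms at the transition state. The product side is a single molecule, an isomer of the reactant.

From this the forecaster reasoned that the hydrogen and the amino group swap carbons in one event. It thought that a shift of hydrogen from one alkene carbon to its neighbour would be costly on orbital grounds, and that pairing it with a shift of nitrogen in the opposite direction would bring no relief. The forecaster pictured a transition state with both groups bridging the two carbons at once, and it pictured the double bond as largely disrupted. It thought that the lone pairs on oxygen and nitrogen could soften the cost somewhat. The barrier was nonetheless expected to be very high. The forecaster judged that the product should lie only a little below the reactant. It argued that a small reaction energy beside a high barrier should give a central transition state. The hydrogen was expected to be shared about evenly between C1 and C6, so that C1-H6 would be part made. The bond N4-C1 was expected to be clearly stretched, with nitrogen bridging.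

Now to the saddle point as the calculation has it, geometry first. It shows C1-H6 at 2.10 Å and N4-C6 at 2.38 Å and C6-H6 at 1.09 Å and N4-C1 at 1.30 Å at the transition state. For what these distances mean in terms of bonding a convention is needed: charges are IAO charges and bond orders are Wiberg bond orders in the IAO basis, at B3LYP-D3(BJ)/def2-SVP on the data set's geometries. The hydrogen's bond to its original carbon comes with a bond order of 0.95 for C6-H6 at the transition state, and its contact to the other carbon comes with a bond order of 0.00 for C1-H6. On the nitrogen side the calculation gives a bond order of 1.63 for N4-C1 and a bond order of 0.08 for N4-C6. On how far that carbon-nitrogen bond has changed: N4-C1 has made -50% of its change in bond order. For all four bonds as a group, the four forming and breaking bonds have made -14% of their change in bond order on average. The charges at this geometry are 0.19 e on C1 and -0.45 e on C6, with -0.33 e on N4 and 0.10 e on H6.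

Next comes the question of how high this point lies, and that needs a convention too: unless something else is named, an energy here is an electronic energy at B3LYP-D3/TZVP in the gas phase, and a barrier is counted from the reactant as the data set optimised it on its own. The energies are the RGD1 data set's own, at B3LYP-D3/TZVP; the set assigned the saddle point to this reaction with a trained classifier and reports no path followed from it at a DFT level; bond orders and charges are ours, at B3LYP-D3(BJ)/def2-SVP on the data set's geometries. For the forward direction the calculation gives a barrier in electronic energy at B3LYP-D3/TZVP in the gas phase (above the reactant as the data set optimised it on its own) that comes to 66.6 kcal/mol. The two isomers are separated by a reaction energy of -7.0 kcal/mol in electronic energy at B3LYP-D3/TZVP in the gas phase (between the molecules of the two sides, each as the data set optimised it on its own). For the way back the calculation gives a reverse barrier of 73.6 kcal/mol in electronic energy at B3LYP-D3/TZVP in the gas phase (above the product as the data set optimised it on its own).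

That leaves the verdicts, item by item. On the height of the barrier: the blind forecast of 82.0 kcal/mol for the barrier in electronic energy at B3LYP-D3/TZVP in the gas phase (above the reactant as the data set optimised it on its own) came out 15.4 kcal/mol too high. On the forming bond to hydrogen: the blind forecast of 1.35 Å for C1-H6 at the transition state came out 0.75 Å too short. On the breaking bond to nitrogen: the forecast of 1.85 Å for N4-C1 came out 0.55 Å too long. On the place of the transition state between the two sides: the blind forecast that the transition state would be central does not hold: the saddle point is early.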